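`Br[C:6]([CH:4]=[CH2:5])=[CH2:9].Fc1cc(F)cc(C[CH:8]=[O:2])c1`

Let us start with what sits on the reacting atoms. In the four-carbon chain, the bromine stands on C6, which is joined to the methylene end C9 and to C4, and C4 leads on to the other methylene end, C5. In the second molecule, the aldehyde carbon C8 carries O2, a hydrogen and a methylene arm to a phenyl ring with two fluorines.

We write the step out: `Br[C:6]([CH:4]=[CH2:5])=[CH2:9].Fc1cc(F)cc(C[CH:8]=[O:2])c1>>Fc1cc(F)cc(C[C@@H:8]2[CH2:9][C:6](Br)=[CH:4][CH2:5][O:2]2)c1`.

As drawn, from left to right, this step is a hetero-Diels-Alder reaction of a diene with a heterodienophile.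

Two bonds form, C9-C8 and C5-O2. Along the way C6-C4 rises to a double bond, while C9-C6, C4-C5 and C8-O2 each drop to a single bond. The reacting atoms form a ring of six atoms at the endo transition state.

The forecaster reasoned that an aldehyde is a sluggish partner without a catalyst. It reasoned that the bromine on C6 should withdraw electron density and slow the reaction. With the carbonyl neither conjugated nor bound to an acid, the partners would be poorly matched, so the barrier should be high. The forecaster expected a moderately downhill reaction energy from trading two pi bonds for two new single bonds. It reasoned that the strong carbonyl pi bond would temper that gain, and that the lost diene conjugation would cost a little.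

How high is the saddle point? Unless something else is named, barriers are counted from the separated molecules and given in electronic energy, in the gas phase, at ωB97M-V/def2-TZVP//B3LYP-D3(BJ)/def2-SVP. The calculation finds a barrier of 23.3 kcal/mol at ωB97M-V/def2-TZVP//B3LYP-D3(BJ)/def2-SVP in the gas phase, in electronic energy, above the separated molecules.

The blind forecast of 31.0 kcal/mol for the barrier in electronic energy above the separated molecules at ωB97M-V/def2-TZVP//B3LYP-D3(BJ)/def2-SVP in the gas phase was 7.7 kcal/mol too high.

Now we walk along the kinds of energy. Next on the board comes a barrier of 25.5 kcal/mol at ωB97M-V/def2-TZVP//B3LYP-D3(BJ)/def2-SVP in the gas phase, in electronic energy with zero-point energy, above the separated molecules. Then we write a barrier of 24.6 kcal/mol at ωB97M-V/def2-TZVP//B3LYP-D3(BJ)/def2-SVP in the gas phase, in enthalpy, above the separated molecules. The free-energy entries begin with a barrier of 39.6 kcal/mol at ωB97M-V/def2-TZVP//B3LYP-D3(BJ)/def2-SVP in the gas phase, in free energy (harmonic, 1 atm), above the separated molecules. Beside it we put a barrier of 40.4 kcal/mol at ωB97M-V/def2-TZVP//B3LYP-D3(BJ)/def2-SVP in the gas phase, in free energy (low modes after Grimme, 1 atm), above the separated molecules.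

A free energy for dissolved molecules refers to a standard state of fixed concentration, on the molar scale, where a gas-phase value refers to a fixed pressure. On that standard state we have a barrier of 37.7 kcal/mol at ωB97M-V/def2-TZVP//B3LYP-D3(BJ)/def2-SVP in the gas phase, in free energy (harmonic, 1 M), above the separated molecules. Its partner on the board is a barrier of 38.5 kcal/mol at ωB97M-V/def2-TZVP//B3LYP-D3(BJ)/def2-SVP in the gas phase, in free energy (low modes after Grimme, 1 M), above the separated molecules.

Now we keep the structures and change the method. Level after level on the same structures (the saddle point and the minima on both sides, from B3LYP-D3(BJ)/def2-SVP), the barrier in electronic energy above the separated molecules in the gas phase reads 17.5 kcal/mol at B3LYP-D3(BJ)/def2-SVP, 24.6 kcal/mol at B3LYP/6-31G(d), 21.0 kcal/mol at ωB97X-D/def2-SVP, 24.3 kcal/mol at ωB97X-D/def2-TZVP and 23.3 kcal/mol at ωB97M-V/def2-TZVP. Starting from the method that made the geometries, from B3LYP-D3(BJ)/def2-SVP to B3LYP/6-31G(d)//B3LYP-D3(BJ)/def2-SVP the barrier, counted from the separated molecules, rises by 7.1 kcal/mol; both barriers are in electronic energy in the gas phase. Likewise, from B3LYP-D3(BJ)/def2-SVP to ωB97X-D/def2-SVP//B3LYP-D3(BJ)/def2-SVP the barrier, counted from the separated molecules, rises by 3.5 kcal/mol; both barriers are in electronic energy in the gas phase. In the same way, from B3LYP-D3(BJ)/def2-SVP to ωB97X-D/def2-TZVP//B3LYP-D3(BJ)/def2-SVP the barrier, counted from the separated molecules, rises by 6.8 kcal/mol; both barriers are in electronic energy in the gas phase.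

Where does the step lead? The path ends with a -24.1 kcal/mol reaction energy at ωB97M-V/def2-TZVP//B3LYP-D3(BJ)/def2-SVP in the gas phase, in electronic energy, between the minima at the two ends of the path. We also write down a -22.6 kcal/mol reaction energy at B3LYP-D3(BJ)/def2-SVP in the gas phase, in electronic energy, between the minima at the two ends of the path. The last entry is a -30.7 kcal/mol reaction energy at ωB97M-V/def2-TZVP//B3LYP-D3(BJ)/def2-SVP in the gas phase, in electronic energy, between the separate, relaxed molecules of the two sides.

The blind forecast of -17.0 kcal/mol for the reaction energy in electronic energy between the separate, relaxed molecules of the two sides at ωB97M-V/def2-TZVP//B3LYP-D3(BJ)/def2-SVP in the gas phase was 13.7 kcal/mol too high.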